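Begin where the forecaster began. It could see the structures, the bonds that change, the level and the medium; it could see no number of the calculation. You get the same view: `[H]/[N:7]=[C:6](/CC)O[CH:2](C)[CH2:9][NH2:3]>>CC[C:6]1([NH2:7])O[CH:2]1C.[NH:3]=[CH2:9]`.

Read the left side slowly. In `[H]/[N:7]=[C:6](/CC)O[CH:2](C)[CH2:9][NH2:3]`, C6 carries an ethyl group, a double bond to N7 and an oxygen. That oxygen leads to C2, which carries a methyl group and C9. C9 is bonded to N3, and N3 holds H3.

What has to happen to these atoms? C2-C9 and N3-H3 break. C2-C6 and N7-H3 form. C6-N7 drops to a single bond, and C9-N3 rises to a double bond. Two products leave the step. One is `CC[C:6]1([NH2:7])O[CH:2]1C`, a ring of three atoms made of C2, C6 and the oxygen, with an amino group and an ethyl group on C6 and a methyl group on C2. The other is `[CH2:9]=[NH:3]`, which holds C9 and N3. At the transition state the reacting atoms form a ring of six: C2, C9, N3, H3, N7 and C6.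

How high should the barrier be? The forecaster reasoned that a carbon-carbon single bond and a strong nitrogen-hydrogen bond would have to break and that the new carbon-carbon bond would have to form inside a small ring. The forecaster expected the product side to be much less stable than the reactant because of this. It reasoned that the saturated carbon C2 would have to pass through a costly geometry with partial bonds to C9 and C6. It judged that C6 would be poorly suited to receive an alkyl group. The forecaster concluded that these penalties would fix its figure for the barrier.

And the look of the transition state? The forecaster reasoned that a strongly uphill step should give a transition state resembling the products. It expected C2-C6 to be substantially formed already. It expected H3 to be well on its way to N7 and C2-C9 to be largely gone. The forecaster concluded that the transition state would be late.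

Now to the calculation. What follows is electronic energy at ωB97M-V/def2-TZVP on geometries from B3LYP-D3(BJ)/def2-SVP in the gas phase wherever nothing else is named, with each barrier counted from the minimum at the reactant end of the path. Start with the energy of the whole step: the calculation has a 31.3 kcal/mol reaction energy in electronic energy between the minima at the two ends of the path at ωB97M-V/def2-TZVP//B3LYP-D3(BJ)/def2-SVP in the gas phase. How high is the climb? It comes out as a barrier of 75.5 kcal/mol in electronic energy above the minimum at the reactant end of the path at ωB97M-V/def2-TZVP//B3LYP-D3(BJ)/def2-SVP in the gas phase. The blind forecast of 58.0 kcal/mol for the barrier in electronic energy above the minimum at the reactant end of the path at ωB97M-V/def2-TZVP//B3LYP-D3(BJ)/def2-SVP in the gas phase lies 17.5 kcal/mol under the calculated value.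

Turn to the geometry. The transition state carries a single imaginary frequency of 1336i cm-1, and the path has a single stage. Which bonds carry that mode? Of the stretching of the four forming and breaking bonds in the imaginary mode, N7-H3 makes up 53%, and of the stretching of the four forming and breaking bonds in the imaginary mode, N3-H3 makes up 46%.

Take the new ring bond. The calculation has C2-C6 at 1.49 Å at the product end of the path and C2-C6 at 1.83 Å at the transition state. The forecast of 2.12 Å for C2-C6 is 0.29 Å longer than the calculated value.

Now the bond that H3 makes to N7. The optimised structure shows N7-H3 at 1.03 Å at the product end of the path and N7-H3 at 1.33 Å at the transition state. The forecast of 1.25 Å for N7-H3 is 0.08 Å shorter than the calculated value and counts as a hit.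

What of the two bonds that break? You have C2-C9 at 1.54 Å at the reactant end of the path and N3-H3 at 1.02 Å. Next come C2-C9 at 2.30 Å at the transition state and N3-H3 at 1.25 Å.

How far has each bond come? You need one convention for that. Bond orders are Wiberg bond orders in the IAO basis and charges are IAO charges, at B3LYP-D3(BJ)/def2-SVP. Look at the two nitrogens for a moment: you have a charge of -0.54 e on N3 at the reactant end of the path beside a charge of -0.44 e on N3 at the transition state, and then a charge of -0.48 e on N7 at the reactant end of the path beside a charge of -0.53 e on N7 at the transition state.

Now the bonds themselves. The bond order of C2-C6 at the transition state, 0.46, and that of N7-H3, 0.41, are about the same. The bond order of N3-H3 at the transition state, 0.49, is larger than that of C2-C9, 0.34. The remaining pair in the ring shows a C9-N3 bond order of 1.53 at the transition state and a C6-N7 bond order of 1.41.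

Set those orders against the change each bond has to make. C2-C6, N7-H3 and N3-H3 are about equally far along at the transition state. C2-C9 stands at 65% of its change in bond order at the transition state. Along the path N3-H3 and C2-C6 change together.

Where does that leave the transition state as a whole? On average the four forming and breaking bonds stand at 53% of their change in bond order at the transition state. The blind forecast that the transition state would be late does not hold: this is a central transition state.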